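The forecaster saw the structures and the bonds that change; it saw no energy, no length and no bond order. The drawing is all there is to start from: `C[B:3](C)[C@H:8]1[CH:5]=[CH:4][CH:1]=[C:6]1c1cccc(C#N)c1>>C[B:3](C)[C@@:6]1(c2cccc(C#N)c2)[CH:8]=[CH:5][CH:4]=[CH:1]1`. What does it settle? On the left, B3 carries two methyl groups and is bonded to C8, a ring carbon that also holds a hydrogen. Next to C8 in the ring stands C6, which bears an aryl ring with a cyano group. The central ring has five carbons. On the right, C6 holds both boron and the aryl ring. So B3-C8 breaks, B3-C6 forms, C8-C5 and C1-C4 each rise to a double bond, and C6-C1 and C4-C5 each drop to a single bond. As drawn, from left to right, this step is a [1,5]-sigmatropic shift of a boryl group around a cyclopentadiene ring.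

The drawing leaves three things open: how high the step lies, how long the two boron bonds are at the saddle point, and where on the path that point comes.

The forecaster reasoned that the empty p orbital on boron would overlap with the ring pi system. It pictured boron bridging the C6-C8 edge at the transition state. The forecaster argued that two features of this case would raise the barrier. One would be the quaternary carbon that boron has to reach at C6. The other would be the conjugation of the aryl ring with the diene, which the product would lose. The cyano group was thought to make that conjugation more valuable. The forecaster concluded that the product should lie uphill. The forecaster judged that the barrier should stand above that of the same ring without the aryl group. The forecaster inferred that the transition state should be late, with B3-C6 already fairly short and B3-C8 only moderately stretched. Both bonds should stay beyond a normal boron-carbon single bond, with the forming one the shorter.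

Before any height means anything, its terms have to be fixed: unless something else is named, an energy here is an electronic energy at ωB97M-V/def2-TZVP on geometries from B3LYP-D3(BJ)/def2-SVP in the gas phase, and a barrier is counted from the minimum at the reactant end of the path. How high, then, is the climb? The calculation gives a barrier of 7.4 kcal/mol in electronic energy above the minimum at the reactant end of the path at ωB97M-V/def2-TZVP//B3LYP-D3(BJ)/def2-SVP in the gas phase. The blind forecast of 16.0 kcal/mol for the barrier in electronic energy above the minimum at the reactant end of the path at ωB97M-V/def2-TZVP//B3LYP-D3(BJ)/def2-SVP in the gas phase came out 8.6 kcal/mol too high. The step as a whole carries a 5.6 kcal/mol reaction energy in electronic energy between the minima at the two ends of the path at ωB97M-V/def2-TZVP//B3LYP-D3(BJ)/def2-SVP in the gas phase.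

Next comes the geometry, and a stretched bond needs a yardstick. The path opens with B3-C8 measuring 1.61 Å at the reactant end of the path and closes with B3-C6 measuring 1.64 Å at the product end of the path. What stands between them? The optimised structure has B3-C6 measuring 1.77 Å at the transition state. The forecast of 1.85 Å for B3-C6 came out 0.08 Å too long, which counts as a hit. For the bond that boron leaves, the saddle point shows B3-C8 measuring 1.87 Å. The forecast of 2.00 Å for B3-C8 came out 0.13 Å too long, which counts as a hit.

How far has the exchange gone? That needs a measure of its own: by bond order is meant the Wiberg bond order in the IAO basis, by charge the IAO charge, at B3LYP-D3(BJ)/def2-SVP. Boron's two bonds stand with a bond order of 0.57 for B3-C6 at the transition state and a bond order of 0.44 for B3-C8. In the ring the calculation finds a bond order of 1.37 for C8-C5 and a bond order of 1.52 for C1-C4. Beside these stand a bond order of 1.19 for C6-C1 and a bond order of 1.37 for C4-C5.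

Does charge move along with the bonds? The path starts with B3 with a charge of 0.34 e at the reactant end of the path and reaches B3 with a charge of 0.29 e at the transition state. The ring carbon that boron leaves runs from C8 with a charge of -0.24 e at the reactant end of the path to C8 with a charge of -0.19 e at the transition state. Its neighbour runs from C6 with a charge of 0.01 e at the reactant end of the path to C6 with a charge of -0.07 e at the transition state.

What remains is the position of the saddle point on the path. Over the whole path, B3-C6 has made 69% of its change in bond order, and B3-C8 has made 61% of its change in bond order. The two forming and breaking bonds have made 65% of their change in bond order on average. The blind forecast that the transition state would be late holds: the saddle point is late.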